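How far does the barrier of this step depend on the way it is calculated, and what do I allow for on the next one?

Start with what sits at the reacting atoms in the drawing: `CC[C:4]#[N+:6][CH2-:9].C1C[CH:3]=[CH:7]O1>>CC[C:4]1=[N:6][CH2:9][C@@H:7]2OCC[C@H:3]12`. The step drawn here, read from left to right, is a 1,3-dipolar cycloaddition of a nitrile ylide to an alkene.

In the ylide `[CH2-:9][N+:6]#[C:4]CC`, C4 carries an ethyl group and is triply bonded to N6, which bears the formal positive charge. N6 also carries C9, a methylene end with the formal negative charge. The alkene `[CH:3]1=[CH:7]OCC1` is a five-membered ring holding one oxygen atom. Its double bond joins C3 and C7, each bearing one hydrogen: C7 is bonded directly to the ring oxygen, and C3 to a ring methylene group.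

Two bonds form. The new bond C4-C3 links the ethyl-bearing carbon to the alkene carbon remote from oxygen, and the new bond C9-C7 links the methylene end to the alkene carbon on oxygen. C3-C7 drops to a single bond. The product `CC[C:4]1=[N:6][CH2:9][C@@H:7]2OCC[C@H:3]12` has a new five-membered ring of C4, N6, C9, C7 and C3, fused to the oxygen ring at C3 and C7. N6 now carries no formal charge and has a double bond to C4.

Electronic energies in the gas phase, barriers from the separated molecules; both levels on geometries from B3LYP-D3(BJ)/def2-SVP. At M06-2X/def2-TZVP this step's barrier is 9.6 kcal/mol, at ωB97M-V/def2-TZVP 9.2 kcal/mol: a move by -0.4 kcal/mol. Computed alike, 250 steps of its class show a median move of -0.2 kcal/mol; the middle eight tenths reach from -0.5 kcal/mol to +0.1 kcal/mol: this step lies inside that span. A small median move, -0.2 kcal/mol: the allowance is what to mind; take what M06-2X/def2-TZVP gives for the barrier of a next step computed alike, add the class's median, and the result estimates the ωB97M-V/def2-TZVP barrier within an allowance of 0.3 kcal/mol: eight of ten or more of the steps counted came within the allowance. Left as it stands, this step's 9.6 kcal/mol at M06-2X/def2-TZVP lies 0.4 kcal/mol from its barrier at ωB97M-V/def2-TZVP; with the median added the sum reads 9.4 kcal/mol and misses by 0.2 kcal/mol: within the allowance. This step is not among the 250 steps counted.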